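`C[C:4]([CH3:6])=[CH:3][CH-:7][N+:1]#[C:10]c1cccc(F)c1`

Exam question: trace the step below from its reactant to its product, naming the bonds that change, the place and height of the transition state, and the energy of reaction.

One bond has to be made and one broken: H6-C10 forms and H6-C6 breaks. The atom H6 is common to both. The reaction as drawn is `C[C:4]([CH3:6])=[CH:3][CH-:7][N+:1]#[C:10]c1cccc(F)c1>>C[C:4](=[CH2:6])/[CH:3]=[CH:7]\[N:1]=[CH:10]\c1cccc(F)c1`. As drawn, from left to right, this step is a [1,6] shift of hydrogen from a methyl group, cis to the dipole on the far carbon of the vinyl group, to the nitrile carbon of a C-vinyl nitrile ylide, giving a 2-azatriene.

Read the reactant along its chain. C4 carries two methyl groups, and the labelled one holds C6, the carbon that gives up H6. C4 is joined to C3 by a double bond. C3 is joined to C7, which bears the formal negative charge. C7 is joined to N1, which bears the formal positive charge. N1 is bound to the nitrile carbon C10, and C10 carries the fluorophenyl ring.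

Now read the product along the same chain. C6 is a methylene end, and C6-C4 rises to a double bond. C4-C3 drops to a single bond. C3-C7 rises to a double bond. N1-C10 drops from a triple to a double bond. C10 holds the former H6 beside the ring, and the formal charges are gone. The heavy atoms keep their sequence, so the hydrogen is the one atom that changes its place. Between C6 and C10 the chain runs through C4, C3, C7 and N1.

With the structures read, the path can be followed. Unless something else is named, an energy here is an electronic energy at B3LYP-D3(BJ)/def2-SVP in the gas phase and a barrier is counted from the minimum at the reactant end of the path. Charges are IAO charges and bond orders are Wiberg bond orders in the IAO basis.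

The atoms to watch are H6, C6 and C10. In the calculation, 4% into the stretch of the path in which the bonds change, the electronic energy at B3LYP-D3(BJ)/def2-SVP in the gas phase stands at 4.4 kcal/mol above the minimum at the reactant end of the path; H6-C10 is 2.09 Å long (bond order 0.05), H6-C6 is 1.11 Å long (0.89).

Where does the transition state lie on this stretch? The transition state comes at 62% of the stretch of the path in which the bonds change.

How high does the energy stand there? The climb to it comes out as a 10.5 kcal/mol barrier at B3LYP-D3(BJ)/def2-SVP in the gas phase, in electronic energy, above the minimum at the reactant end of the path. Beside it stands a 13.7 kcal/mol barrier at ωB97M-V/def2-TZVP//B3LYP-D3(BJ)/def2-SVP in the gas phase, in electronic energy, above the minimum at the reactant end of the path.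

How far have the two changing bonds on H6 moved at the transition state? The two forming and breaking bonds have made 42% of their change in bond order at the transition state, on average: by that measure (under 40% early, over 60% late) it is central; where it lies on the way, in per cent of the stretch, is another measure. Along the path the bonds change in one stage.

Turn again to H6 and its bonds to C10 and C6. On the computed path, 96% into the stretch of the path in which the bonds change, the electronic energy at B3LYP-D3(BJ)/def2-SVP in the gas phase stands at 4.8 kcal/mol below the minimum at the reactant end of the path; H6-C10 is 1.10 Å long (bond order 0.86), H6-C6 is 1.95 Å long (0.05). From the point at 96% of that stretch the energy has 14.0 kcal/mol yet to fall to the minimum at the product end of the path. The step has a -18.8 kcal/mol reaction energy at B3LYP-D3(BJ)/def2-SVP in the gas phase, in electronic energy, between the minima at the two ends of the path.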